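The bonds to be made in `FC(F)(F)c1ccc([C:4]#[CH:5])cc1.C[S:6][OH:3]>>C[S@:6](/[CH:5]=[CH:4]/c1ccc(C(F)(F)F)cc1)=[O:3]` are C4-H3 and C5-S6, and the bond to be broken is O3-H3. As drawn, from left to right, this step is a syn addition of a sulfenic acid to an alkyne over five centres, giving the vinyl sulfoxide.

What are the two molecules? The alkyne `C#Cc1ccc(C(F)(F)F)cc1` carries its triple bond on a benzene ring, with a trifluoromethyl group on the ring carbon para to that bond. The sulfenic acid `C[S:6][OH:3]` is a chain of three heavy atoms at most: a methyl carbon, S6 and O3, with H3 on the oxygen.

What sits at the reacting atoms? C4 bears the aryl ring and no hydrogen. C5 stands at the end of the alkyne and bears one hydrogen. S6 has two neighbours, the methyl carbon and O3. O3 also has two neighbours, S6 and H3. None of these atoms carries a formal charge as drawn.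

What is new in the product `C[S@@:6](=[O:3])/[CH:5]=[CH:4]/c1ccc(C(F)(F)F)cc1`? The former H3 now stands on C4, the carbon that bears the aryl ring, and S6 is bonded to C5, the carbon at the alkyne's end. C4-C5, a triple bond in the alkyne, is a double bond here. O3 is bonded to S6 alone, by a bond drawn double. S6 bears the methyl group, O3 and C5, and it is drawn as a stereocentre with a defined configuration. Across C4-C5, S6 and H3 stand cis, and S6 and the aryl ring stand trans.

The geometries come from B3LYP-D3(BJ)/def2-SVP; the barriers, electronic energies in the gas phase, count from the separated molecules. At B3LYP-D3(BJ)/def2-SVP this step's barrier is 9.1 kcal/mol, at ωB97M-V/def2-TZVP 14.5 kcal/mol: a move by +5.4 kcal/mol. Computed alike, 338 steps of its class show a median move of +6.1 kcal/mol; eight of ten are found in the span from +5.4 kcal/mol to +6.8 kcal/mol: this step lies at the lower edge of that span. The class's median added to the barrier at B3LYP-D3(BJ)/def2-SVP estimates the barrier at ωB97M-V/def2-TZVP for a next step computed alike, 0.7 kcal/mol being the allowance: in eight of ten cases or more a counted step stayed within the allowance. Before anything is added, this step's two barriers stand 5.4 kcal/mol apart; the class's median added gives a sum of 15.2 kcal/mol, 0.7 kcal/mol away: within the allowance. This step is itself among the 338 steps counted.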